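The question is what the step `C[N:8]=[CH2:7].C=[CH:4][N:2](N)O>>C=[CH:4][N:8](C)[CH2:7][N:2](N)O` does to its bonds and where its barrier stands among the steps of its class. C7-N2 forms, N8-C4 forms, N2-C4 breaks and C7-N8 drops to a single bond. The steps of its class are taken from two public data sets and computed anew: those in which the same pattern of bonds between the same elements forms, breaks and changes in order. One partner, `[CH2:7]=[N:8]C`, is an imine: C7 is a methylene end, bearing two hydrogens and joined by a double bond to N8, and N8 bears a methyl group and no hydrogen. The other partner, `C=[CH:4][N:2](N)O`, carries three groups on N2: an amino group, a hydroxyl group and a vinyl group, which is joined to N2 through C4. C4 bears one hydrogen and is joined by a double bond to an unlabelled methylene carbon. Neither molecule has a ring or a formal charge as drawn. The amino and hydroxyl groups stay on N2, the methyl group stays on N8, and the double bond of the vinyl group stays as drawn. No hydrogen moves in the step as drawn. The vinyl group passes from N2 to N8, and C7 takes its place on N2. The reacting atoms are C7, N2, C4 and N8, and at the saddle point they form a ring of four atoms. In the product `C=[CH:4][N:8](C)[CH2:7][N:2](N)O`, C7-N2 and N8-C4 are the new bonds: N8 bears the methyl group, the vinyl group and C7; C7 is a methylene link between N8 and N2; and N2 bears the amino group, the hydroxyl group and C7. Counted from the separated molecules: electronic energies, gas phase, geometries from B3LYP-D3(BJ)/def2-SVP throughout. This step's barrier reads 58.1 kcal/mol at B3LYP/def2-SVP and 50.8 kcal/mol at B3LYP-D3(BJ)/def2-SVP, a move by -7.3 kcal/mol. Eight of ten of the 106 steps of its class computed alike show a move between -8.1 kcal/mol and -5.1 kcal/mol, with a median of -6.7 kcal/mol: this step lies inside that span. What to allow for on a next step of this class computed alike: 1.6 kcal/mol around the barrier at B3LYP/def2-SVP with the class's median added, as in eight of ten or more of these steps. This step's own sum, 51.4 kcal/mol, misses its barrier at B3LYP-D3(BJ)/def2-SVP by 0.6 kcal/mol: within the allowance; taken as it is, the barrier at B3LYP/def2-SVP misses that at B3LYP-D3(BJ)/def2-SVP by 7.3 kcal/mol; this step is one of the 106 steps counted.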